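`C[NH:9][C@H:3](N)[C@@H:5](C)[O:7]O`

Two neighbouring carbons, C3 and C5, carry the groups that react. C3 bears a hydrogen, a primary amino group and a methylamino group, joined through its nitrogen N9. C5 bears a hydrogen, a methyl group and a hydroperoxy group, joined through its oxygen O7, and the outer oxygen of that group carries a hydrogen. The molecule is an open chain with no ring as drawn.

The reaction as drawn is `C[NH:9][C@H:3](N)[C@@H:5](C)[O:7]O>>C[NH:9][C@@H:5](C)[C@H:3](N)[O:7]O`. What changes in this step is this: a carbon-nitrogen bond forms, a carbon-oxygen bond forms, a carbon-nitrogen bond breaks and a carbon-oxygen bond breaks; the class of this step holds steps that start from one molecule, taken from two public data sets and computed anew, that share one pattern of such changes with it. The class takes in which changing bonds share an atom and leaves out all else in a structure; in size the members go up to 10 non-hydrogen atoms.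

Which bonds are at stake? C3-N9 breaks and C5-O7 breaks. Each freed end goes to the other carbon: C5-N9 forms and C3-O7 forms.

What do the reacting atoms make at the saddle point? There C3, C5, N9 and O7 form a ring of four atoms.

What is new in the product? C3 held two nitrogens in the reactant; it now bears the primary amino group and the hydroperoxy group, one nitrogen and one oxygen. C5 now bears the methylamino group beside its methyl group.

Counted from the minimum at the reactant end of the path: electronic energies, gas phase, geometries from B3LYP-D3(BJ)/def2-SVP throughout. 67.4 kcal/mol at B3LYP/def2-SVP, 67.1 kcal/mol at B3LYP-D3(BJ)/def2-SVP: this step's barrier moves by -0.3 kcal/mol between the two. In its class, 107 steps computed alike, the same change comes to -0.2 kcal/mol in the median and to between -0.8 kcal/mol and +0.3 kcal/mol in eight of ten: this step lies inside that span. In the median the class hardly moves, by -0.2 kcal/mol: what matters is the allowance; take the barrier at B3LYP/def2-SVP of a next step computed alike and add the median of its class; the barrier at B3LYP-D3(BJ)/def2-SVP should lie within 0.6 kcal/mol of that: of the steps counted, eight of ten or more bear that out. This step itself: 67.4 kcal/mol at B3LYP/def2-SVP against 67.1 kcal/mol at B3LYP-D3(BJ)/def2-SVP, 0.3 kcal/mol apart; with the median added 67.2 kcal/mol, 0.1 kcal/mol apart: within the allowance. This step is itself among the 107 steps counted.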